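The first thought on seeing `Brc1ccc(/[CH:3]=[CH:2]/[O:9][CH2:8][C:5]#[CH:4])cc1>>Brc1ccc([C@H:3]([CH:4]=[C:5]=[CH2:8])[CH:2]=[O:9])cc1` goes to one unbroken chain of six atoms. That chain runs C3, C2, O9, C8, C5, C4, from the carbon that bears the bromophenyl group to the carbon at the tip of the triple bond. As drawn, from left to right, this step is a propargyl Claisen-type [3,3]-sigmatropic rearrangement to an allene. Reading across the arrow, the new bond C3-C4 forms and O9-C8 breaks. C2-O9 rises to a double bond and C3-C2 drops to a single bond. C8-C5 rises to a double bond, and C5-C4 goes from triple to double. The product carries an aldehyde group at C2 and an allene chain on C3.

The forecaster pictured these six atoms closing into a ring, with both partial bonds present at once. The forecaster reasoned that the aryl group on C3 would lose its conjugation with the double bond as C3 turned tetrahedral. It thought that this loss would raise the cost of the step. The forecaster argued that the stiff linear alkyne would have to bend toward C3, and that this bending would add to the cost as well. The forecaster concluded that those two costs would put the barrier a little above that of a plain alkyl case. The forecaster reasoned that the carbonyl bond at C2-O9 would supply a large part of the driving force, so the transition state should not be pushed very late.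

For the geometry, the forecaster expected O9-C8 to be stretched well beyond a normal length yet clearly bonding. It expected C3-C4 to be the longer of the two partial bonds. The forecaster concluded that both bonds would have changed to a comparable degree and that the transition state would be central.

Now to the calculation. The path runs in one stage. The saddle point on that path has a single imaginary frequency of 482i cm-1.

Next comes the height of this saddle point. Unless something else is named, an energy here is an electronic energy at ωB97M-V/def2-TZVP on geometries from B3LYP-D3(BJ)/def2-SVP in the gas phase, and a barrier is counted from the minimum at the reactant end of the path. For this step the calculation gives a barrier in electronic energy above the minimum at the reactant end of the path at ωB97M-V/def2-TZVP//B3LYP-D3(BJ)/def2-SVP in the gas phase that comes to 30.5 kcal/mol. The blind forecast of 31.0 kcal/mol for the barrier in electronic energy above the minimum at the reactant end of the path at ωB97M-V/def2-TZVP//B3LYP-D3(BJ)/def2-SVP in the gas phase was 0.5 kcal/mol too high, which counts as a hit. Across the whole step the computed balance is a -20.6 kcal/mol reaction energy in electronic energy between the minima at the two ends of the path at ωB97M-V/def2-TZVP//B3LYP-D3(BJ)/def2-SVP in the gas phase.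

Now the two bonds at the heart of the ring. The new carbon-carbon bond appears as C3-C4 at 2.25 Å at the transition state, and the molecule ends with C3-C4 at 1.51 Å at the product end of the path. The blind forecast of 2.20 Å for C3-C4 at the transition state was 0.05 Å too short, which counts as a hit. The old carbon-oxygen bond begins as O9-C8 at 1.42 Å at the reactant end of the path, and the optimised saddle point has O9-C8 at 1.85 Å at the transition state. The forecast of 1.97 Å for O9-C8 was 0.12 Å too long, which counts as a hit.

Next, the motion that carries the molecule across the saddle point. C3-C4 makes up 38% of the stretching of the two forming and breaking bonds in the imaginary mode, and O9-C8 makes up 62% of the stretching of the two forming and breaking bonds in the imaginary mode.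

A word on terms: by bond order is meant the Wiberg bond order in the IAO basis, by charge the IAO charge, at B3LYP-D3(BJ)/def2-SVP. The two bonds under discussion stand at a bond order of 0.30 for C3-C4 at the transition state and a bond order of 0.48 for O9-C8. Around the rest of the ring, the oxygen side has a bond order of 1.39 for C2-O9 and a bond order of 1.37 for C8-C5. The remaining two links have a bond order of 1.44 for C3-C2 and a bond order of 2.46 for C5-C4.

The atoms of the breaking bond can be traced as well. The oxygen has -0.31 e on O9 at the reactant end of the path and -0.39 e on O9 at the transition state. The carbon it parts from has -0.05 e on C8 at the reactant end of the path and -0.13 e on C8 at the transition state.

That leaves the question of how far the step has gone at the saddle point. C3-C4 has made 30% of its change in bond order, and O9-C8 has made 49% of its change in bond order. On average the two forming and breaking bonds stand at 39% of their change in bond order. The blind forecast that the transition state would be central does not hold: the transition state is early.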